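`C=[CH:4][C:2](=O)[C:1](=C)[CH:8]=O`

A: Begin with the ring in which the bonds change. At the saddle point the reacting atoms C1, C2, C4 and C8 form a ring of four atoms.

B: Show me where these atoms sit in the starting molecule.

A: The reactant is `C=[CH:4][C:2](=O)[C:1](=C)[CH:8]=O`. C2 is the ketone carbon. It holds the vinyl carbon C4 on one side and C1 on the other. C1 bears a methylene group and the aldehyde carbon C8.

B: And the products?

A: There are two, `C=[C:1]=[C:2]=O` and `C=[CH:4][CH:8]=O`. In the same step C2-C4 breaks, C1-C8 breaks, and C8-C4 forms. C2-C1, drawn single in the reactant, rises to a double bond in the cumulated product. The vinyl group and the aldehyde group leave joined to each other.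

B: So two bonds break and one forms. Where do the geometries come from?

A: The saddle point and the minima on both sides of it were optimised at B3LYP-D3(BJ)/def2-SVP in the gas phase. Every other level is a single point on those structures.

B: Then my questions are these. How high is the barrier at the geometry's own level? What does the dispersion term do to it? What does each of the two other levels do to it?

A: A convention comes before any energy: what follows is electronic energy at B3LYP-D3(BJ)/def2-SVP in the gas phase wherever nothing else is named, with each barrier counted from the minimum at the reactant end of the path.

B: Good. Give me the shifts ahead of the barriers, and start with the dispersion term.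

A: On that point, at B3LYP-D3(BJ)/def2-SVP, in electronic energy, the D3(BJ) dispersion term moves the barrier, counted from the minimum at the reactant end of the path, by 0.6 kcal/mol, which counts as about the same.

B: Next, the level with another functional and another basis set.

A: The single points show that, set against B3LYP-D3(BJ)/def2-SVP, M06-2X/def2-TZVP//B3LYP-D3(BJ)/def2-SVP raises the barrier, counted from the minimum at the reactant end of the path, by 1.7 kcal/mol, both in electronic energy in the gas phase.

B: And the remaining level?

A: Here, set against B3LYP-D3(BJ)/def2-SVP, ωB97M-V/def2-TZVP//B3LYP-D3(BJ)/def2-SVP raises the barrier, counted from the minimum at the reactant end of the path, by 2.5 kcal/mol, both in electronic energy in the gas phase.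

B: Now the barriers themselves, in that same order of levels.

A: For this four-atom exchange, keeping the structures of the saddle point and of the minima on both sides as B3LYP-D3(BJ)/def2-SVP gave them, the barrier in electronic energy above the minimum at the reactant end of the path in the gas phase is 77.9 kcal/mol at B3LYP-D3(BJ)/def2-SVP, 78.5 kcal/mol at B3LYP/def2-SVP, 79.6 kcal/mol at M06-2X/def2-TZVP and 80.4 kcal/mol at ωB97M-V/def2-TZVP.

B: What about the reaction energy, from the minimum at one end of the path to the minimum at the other?

A: The geometry's own level yields a reaction energy of 36.3 kcal/mol in electronic energy between the minima at the two ends of the path at B3LYP-D3(BJ)/def2-SVP in the gas phase.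

B: With the dispersion term left out?

A: Then the step has a reaction energy of 35.4 kcal/mol in electronic energy between the minima at the two ends of the path at B3LYP/def2-SVP//B3LYP-D3(BJ)/def2-SVP in the gas phase.

B: And the two remaining levels?

A: One single point returns a reaction energy of 36.4 kcal/mol in electronic energy between the minima at the two ends of the path at M06-2X/def2-TZVP//B3LYP-D3(BJ)/def2-SVP in the gas phase. The other comes to a reaction energy of 38.5 kcal/mol in electronic energy between the minima at the two ends of the path at ωB97M-V/def2-TZVP//B3LYP-D3(BJ)/def2-SVP in the gas phase.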